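Student: Which bonds change in this step, and how far apart do two calculations put its barrier?

Tutor: Let us take it slowly and read the groups off the drawing, `C/[N:9]=[C:4](\c1ccc(OC(F)(F)F)cc1)[N:6]=[N+:5]=[N-:3]>>C[n:9]1[c:4](-c2ccc(OC(F)(F)F)cc2)[n:6][n:5][n:3]1`. As drawn, from left to right, this step is an azide-tetrazole ring closure.

Start at N9, which carries a methyl group and is joined by a double bond to C4. C4 is the carbon at the centre of the reactant: besides N9 it bears a phenyl ring and N6. That phenyl ring has a trifluoromethoxy group at the position para to C4. None of the bonds in the methyl group, the phenyl ring or the trifluoromethoxy group is on the list of changes.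

N6 opens a chain of three nitrogen atoms, N6, N5 and N3. As drawn, N5 has a formal positive charge and N3, the outer end of the chain, has a formal negative charge. N3 has no substituent. In the reactant, N9 and N3 are unbonded, with C4, N6 and N5 lying between them along the chain.

Now the changes. N9-N3 forms, and that is the one new bond of the step. No bond is marked as breaking, and no atom enters or leaves. C4-N6 gains double-bond character, and N9-C4 and N6-N5 each drop to a single bond. N5-N3 remains a bond between the same two atoms.

The product holds a five-membered ring of one carbon and four nitrogen atoms. In it, N9 bears the methyl group and C4 bears the substituted phenyl ring, and the formal charges of the reactant are gone.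

Electronic energies in the gas phase, barriers from the reactant at its lowest located minimum; both levels on geometries from B3LYP-D3(BJ)/def2-SVP. 13.0 kcal/mol at B3LYP-D3(BJ)/def2-SVP, 13.8 kcal/mol at B3LYP-D3(BJ)/def2-TZVP: this step's barrier moves by +0.8 kcal/mol between the two. That move has a median of -0.1 kcal/mol in its class (355 steps computed alike) and runs from -0.5 kcal/mol to +0.7 kcal/mol in eight of ten: this step lies over the upper end of that span. Between B3LYP-D3(BJ)/def2-SVP and B3LYP-D3(BJ)/def2-TZVP the class's median move is small, -0.1 kcal/mol: on a next step of this class computed alike it is the allowance that counts: 0.8 kcal/mol around the barrier at B3LYP-D3(BJ)/def2-SVP with the median added, as in eight of ten or more of these steps. On this step itself 13.0 kcal/mol with the median added gives 12.9 kcal/mol, 0.9 kcal/mol from the 13.8 kcal/mol at B3LYP-D3(BJ)/def2-TZVP: outside that allowance.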